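Start with the atoms that will react. In the nitrone `C1C[N+:1]([O-:2])=[CH:8]C1` the carbon C8 carries one hydrogen and one ring methylene group and is double-bonded to N1. N1 bears the formal positive charge, a ring methylene group and the oxygen O2, which bears the formal negative charge and has no other neighbour. C8 and N1 belong to a ring of five atoms, and O2 stands outside that ring.

The alkyne `CCOC[C:9]#[CH:5]` has two different ends. C5 carries only a hydrogen. The substituent on C9 is an ethoxymethyl group: a methylene group joined to the oxygen of an ethoxy group.

Which atoms can join? The nitrone offers C8 and O2, the alkyne offers C5 and C9, and that leaves two ways to pair them. On the substituted carbon at carbon path, C8-C9 and O2-C5 form: `C1C[N+:1]([O-:2])=[CH:8]C1.CCOC[C:9]#[CH:5]>>CCOC[C:9]1=[CH:5][O:2][N:1]2CCC[C@H:8]21`. Its product is `CCOC[C:9]1=[CH:5][O:2][N:1]2CCC[C@@H:8]12`, where the carbon bearing the ethoxymethyl group is bonded to C8. On the substituted carbon at oxygen path, C8-C5 and O2-C9 form: `C1C[N+:1]([O-:2])=[CH:8]C1.CCOC[C:9]#[CH:5]>>CCOC[C:9]1=[CH:5][C@H:8]2CCC[N:1]2[O:2]1`. Its product is `CCOC[C:9]1=[CH:5][C@H:8]2CCC[N:1]2[O:2]1`, where the carbon bearing the ethoxymethyl group is bonded to O2. On each path two bonds form, C8-N1 drops to a single bond, C5-C9 drops to a double bond, and the reacting atoms form a ring of five atoms at the transition state.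

Which pairing should have the lower barrier? The forecaster reasoned that the ethoxymethyl group would only weakly polarise the triple bond. It reasoned that the room around each end would then decide, with C5 as the end bearing the larger orbital lobe. The forecaster thought that C8, set in the ring, was the less open end of the nitrone, and that O2 stood free. C5 should bond to C8 on that reckoning, and C9 would go to O2. The forecaster expected that the other pairing would push the ethoxymethyl group against the ring methylene groups. The forecaster expected that the substituted carbon at oxygen path would have the lower barrier.

The setting, unless another is named: electronic energy, ωB97M-V/def2-TZVP//B3LYP-D3(BJ)/def2-SVP, the gas phase, with a barrier measured from the separated molecules. The blind forecast that the substituted carbon at oxygen path would have the lower barrier does not hold: the barrier in electronic energy above the separated molecules at ωB97M-V/def2-TZVP//B3LYP-D3(BJ)/def2-SVP in the gas phase on the substituted carbon at oxygen path, 12.1 kcal/mol, and that on the substituted carbon at carbon path, 12.8 kcal/mol, are about the same.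

How wide is the gap between the two? The barrier in electronic energy above the separated molecules at ωB97M-V/def2-TZVP//B3LYP-D3(BJ)/def2-SVP in the gas phase of the substituted carbon at carbon path and that of the substituted carbon at oxygen path lie 0.7 kcal/mol apart, which counts as about the same. In the calculation, the substituted carbon at oxygen path and the substituted carbon at carbon path lie too close to name a winner.

Do the two products stand apart in energy? The reaction energy in electronic energy between the separate, relaxed molecules of the two sides at ωB97M-V/def2-TZVP//B3LYP-D3(BJ)/def2-SVP in the gas phase on the substituted carbon at oxygen path, -50.9 kcal/mol, and that on the substituted carbon at carbon path, -51.5 kcal/mol, are about the same.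

How far has each path come at its transition state? Charges are IAO charges and bond orders are Wiberg bond orders in the IAO basis, at B3LYP-D3(BJ)/def2-SVP. The transition state is early in both paths, and the two paths are about the same in the mean share of their change in bond order that the two forming bonds have made and the charge on C8, all at the transition state.

How evenly do the two forming bonds move on each path? The synchronicity at the transition state of the substituted carbon at carbon path, 0.97, is larger than that at the transition state of the substituted carbon at oxygen path, 0.85. At the transition state of the substituted carbon at carbon path, C8-C9 and O2-C5 are about equally far along.

Which charges set the two saddle points apart? At the oxygen of the nitrone, the charge on O2 at the transition state of the substituted carbon at oxygen path, -0.44 e, is more negative than that at the transition state of the substituted carbon at carbon path, -0.41 e. The alkyne carbons come next. On the substituted carbon at carbon path, where C9 meets C8 and C5 meets O2, the transition state has -0.14 e on C9 at the transition state of the substituted carbon at carbon path and -0.15 e on C5. On the substituted carbon at oxygen path, where C5 meets C8 and C9 meets O2, the transition state has -0.29 e on C5 at the transition state of the substituted carbon at oxygen path and 0.00 e on C9.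

Last comes a second pair of barriers: the barrier in electronic energy above the separated molecules at B3LYP-D3(BJ)/def2-SVP in the gas phase on the substituted carbon at oxygen path, 7.1 kcal/mol, and that on the substituted carbon at carbon path, 7.1 kcal/mol, are about the same.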